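`C[N:8]=[N+:4]=[N-:1].COC(=O)[C:7](OC(C)=O)=[CH2:6]`

Bonds to make here: N8-C6 and N1-C7, in `C[N:8]=[N+:4]=[N-:1].COC(=O)[C:7](OC(C)=O)=[CH2:6]>>COC(=O)[C@@:7]1(OC(C)=O)[N:1]=[N:4][N:8](C)[CH2:6]1`. As drawn, from left to right, this step is a 1,3-dipolar cycloaddition of an azide to an alkene. The azide is methyl azide. Its three nitrogens form a chain, N8, N4, N1, drawn with a double bond on each side of N4. N8 carries the methyl group and no formal charge, N4 carries the formal plus charge, and N1, the free end of the chain, carries the formal minus charge. The alkene partner has its double bond between C6 and C7. C6 is a bare methylene end, two hydrogens and nothing else. C7 has no hydrogen: it holds the methyl ester group through the carbonyl carbon and the acetate group through an oxygen. So one end of the alkene has both substituents on it and the other end has none. The pairing of the ends is this: N8, the nitrogen with the methyl group, bonds to the methylene end C6, and N1, the free end of the azide, bonds to C7, the carbon with the ester and acetate groups. N4 takes no new bond to carbon. C6-C7 drops to a single bond. The product is a neutral five-membered ring with three nitrogens in a row, and its one ring double bond lies between N1 and N4. N8 now bears its methyl group and C6, C6 is a ring methylene, and C7 is a stereocentre drawn in one configuration, bearing N1, C6, the ester group and the acetate group. Barriers from the separated molecules, in electronic energy, in the gas phase, on geometries optimised at B3LYP-D3(BJ)/def2-SVP. This step's barrier reads 17.9 kcal/mol at M06-2X/def2-TZVP and 16.3 kcal/mol at ωB97M-V/def2-TZVP, a move by -1.6 kcal/mol. In its class, 443 steps computed alike, the same change comes to -2.4 kcal/mol in the median and to between -2.7 kcal/mol and -1.9 kcal/mol in eight of ten: this step lies over the upper end of that span. What to allow for on a next step of this class computed alike: 0.5 kcal/mol around the barrier at M06-2X/def2-TZVP with the class's median added, as in eight of ten or more of these steps. This step's own sum, 15.5 kcal/mol, misses its barrier at ωB97M-V/def2-TZVP by 0.8 kcal/mol: more than the allowance.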